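`C[CH2:4]C.C=[C-:8]/[NH+:1]=[N:2]\O`

What sits at the reacting atoms? In propane, C4 is the central carbon: it carries two methyl groups and the hydrogen H4. In the other molecule, an open chain, C8 carries a formal negative charge and a methylene end and is bonded to N1. N1 carries one hydrogen and a formal positive charge and is double-bonded to N2, and N2 bears a hydroxyl group.

The reaction as drawn is `C[CH2:4]C.C=[C-:8]/[NH+:1]=[N:2]\O>>C=[C:8]([NH:1][NH:2]O)[CH:4](C)C`. The bonds that change in this step: a carbon-carbon bond forms, a hydrogen-nitrogen bond forms, a carbon-hydrogen bond breaks and a nitrogen-nitrogen double bond becomes a single bond; the members of its class, steps that start from two molecules, drawn from a public data set and recomputed here, share this pattern. In the steps of one class the same bonds change and the same ones share an atom; the members have at most 9 non-hydrogen atoms.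

Which atoms trade partners? The C4-H4 bond breaks, and H4 ends up on N2, where the new bond N2-H4 forms. C4 joins C8 in the new bond C4-C8, and N2-N1 drops to a single bond. C4, H4 and N2 each stand in two of the changing bonds; C8 and N1 each stand in one.

What is new in the product? C8 bears an isopropyl group, attached through C4, N2 bears the former H4 next to its hydroxyl group, and both formal charges are gone in `C=C(NNO)C(C)C`.

Barriers from the separated molecules, in electronic energy, in the gas phase, on geometries optimised at B3LYP-D3(BJ)/def2-SVP.

At M06-2X/def2-TZVP this step's barrier is 34.0 kcal/mol, at ωB97M-V/def2-TZVP 33.6 kcal/mol: a move by -0.4 kcal/mol. For that change the class's median is -0.9 kcal/mol over 44 steps computed alike; eight of ten lie between -1.4 kcal/mol and -0.1 kcal/mol; this step lies inside that span. What carries over to a next step computed alike is the barrier at M06-2X/def2-TZVP plus the class's median, with an allowance of 0.8 kcal/mol, as an estimate of the barrier at ωB97M-V/def2-TZVP: of the steps counted, eight of ten or more bear that out. If nothing is added, this step's barrier at M06-2X/def2-TZVP is 0.4 kcal/mol off the one at ωB97M-V/def2-TZVP; with the median added the sum reads 33.1 kcal/mol and misses by 0.5 kcal/mol: within the allowance; on this step the median added makes the miss larger, not smaller. This step belongs to the 44 steps counted.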